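`NC(=O)[C:2](COC/[CH:4]=[CH:1]/[CH:3]=[CH2:5])=[CH2:8]`

A: C2 carries an amide group and, by a double bond, the methylene end C8. Its third neighbour belongs to the tether, which runs from C2 through a methylene, an ether oxygen and a second methylene to C4. C4 starts a chain of four carbons, C4, C1, C3 and C5, with double bonds at C4-C1 and C3-C5. C5 is a methylene end as well, and C4 bears one hydrogen beside the tether. The step as drawn is `NC(=O)[C:2](COC/[CH:4]=[CH:1]/[CH:3]=[CH2:5])=[CH2:8]>>NC(=O)[C@@:2]12COC[C@@H:4]1[CH:1]=[CH:3][CH2:5][CH2:8]2`.

B: Read the bonds off for me.

A: Two bonds form, C5-C8 and C4-C2. C3-C1 rises to a double bond. C5-C3 drops to a single bond, C1-C4 drops to a single bond, and C8-C2 drops to a single bond. The amide group stays on C2 in the drawn product.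

As drawn, from left to right, this step is an intramolecular Diels-Alder reaction.

B: Now the rings of the drawn product.

A: There is a five-membered ring that holds the oxygen, fused to a six-membered ring of carbons with one double bond. The calculation has that fusion cis at the saddle point.

B: What stays open is how high the barrier stands and where the transition state lies on the path. Let us follow it from the reactant end.

A: The path runs in one stage. Two conventions come in here. Unless the sentence names something else, read every energy as electronic energy at B3LYP-D3(BJ)/def2-SVP in the gas phase and every barrier as measured from the minimum at the reactant end of the path. By bond order is meant the Wiberg bond order in the IAO basis.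

B: Look at C5 with C8, and C4 with C2.

A: At 24% of the stretch of the path in which the bonds change, the electronic energy at B3LYP-D3(BJ)/def2-SVP in the gas phase is 11.4 kcal/mol above the minimum at the reactant end of the path, with C5-C8 at 2.39 Å (bond order 0.18), C4-C2 at 2.54 Å (0.11).

B: Where does the transition state lie?

A: The transition state lies at 42% of the stretch of the path in which the bonds change.

B: And how high is it?

A: The calculation gives a barrier of 14.4 kcal/mol above the minimum at the reactant end of the path, in electronic energy at B3LYP-D3(BJ)/def2-SVP in the gas phase. Beside it stands a barrier of 18.6 kcal/mol above the minimum at the reactant end of the path, in electronic energy at ωB97M-V/def2-TZVP//B3LYP-D3(BJ)/def2-SVP in the gas phase.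

B: Judged by the bond changes, where does it stand?

A: Judged by how far the bond changes have come at the transition state, 33% on average (under 40% early, over 60% late), the transition state is early; the per cent of the stretch says where it lies on the way, which is another measure.

B: Then back to C5-C8 and C4-C2.

A: At 51% of the stretch of the path in which the bonds change, the electronic energy at B3LYP-D3(BJ)/def2-SVP in the gas phase is 13.1 kcal/mol above the minimum at the reactant end of the path, with C5-C8 at 2.03 Å (bond order 0.57), C4-C2 at 2.30 Å (0.37). The path goes on beyond the point at 51% of that stretch: the energy there is still 48.8 kcal/mol above the minimum at the product end of the path. The step comes with a reaction energy that comes to -35.7 kcal/mol between the minima at the two ends of the path, in electronic energy at B3LYP-D3(BJ)/def2-SVP in the gas phase.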